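At what point of its path does the saddle point of the step `C[Si](C)(C)[N:3]=[N+:9]=[N-:1].Cl[C:5]#[CH:8]>>C[Si](C)(C)[n:3]1[n:9][n:1][c:5](Cl)[cH:8]1` lie, and how does that point stand among the steps of its class?

Two bonds have to be made, N3-C8 and N1-C5, and no bond has to be broken outright. Three bonds stay in place and go down in order: N3-N9, N9-N1 and C8-C5. The step drawn here, read from left to right, is a 1,3-dipolar cycloaddition of an azide to an alkyne.

The azide partner is trimethylsilyl azide. Its chain of three nitrogens runs N3, N9, N1, with N3 as the end that bears silicon, N9 in the middle and N1 as the free end. As drawn, N3-N9 and N9-N1 are both double bonds, N9 carries a formal positive charge and N1 a formal negative charge. The silicon atom on N3 carries three methyl groups. The alkyne partner is chloroethyne, a chain of two carbons joined by the triple bond C8-C5. C5 bears the chlorine atom and C8 bears a hydrogen atom, so the two alkyne carbons differ in what they carry.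

The new bond N3-C8 joins the silicon-bearing nitrogen to the carbon that bears hydrogen. The new bond N1-C5 joins the free end of the azide to the carbon that bears chlorine. At the saddle point the reacting atoms N3, N9, N1, C5 and C8 form a ring of five atoms.

The product is a neutral triazole. Its ring of five atoms runs N3, N9, N1, C5, C8 and closes back on N3 through the new bond N3-C8. Three nitrogens stand in a row in this ring, and the two carbons stand next to each other. The trimethylsilyl group stays on N3, the chlorine stays on C5 and the hydrogen stays on C8, while N9 and N1 bear no group. N3 has C8 as a ring neighbour, and C5 has N1 as a ring neighbour. The silicon-bearing nitrogen and the chlorine-bearing carbon are ring atoms with no bond between them. The formal charges of the azide are gone from the drawn product, and every atom of the two reactants ends up in it.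

Counted from the complex of the two partners, the energies are electronic, at B3LYP-D3(BJ)/def2-SVP in the gas phase; how far a bond has come is measured by the share made of its change in Wiberg bond order from end to end of the path. The step has a barrier of 22.9 kcal/mol and a reaction energy of -66.6 kcal/mol. The saddle point in numbers: N3-C8 2.15 Å (bond order 0.31) and N1-C5 2.21 Å (bond order 0.28). The 145 steps of its class, computed alike, have a median of 22% for how far the two forming bonds have come at the saddle point, and eight of ten lie between 21% and 24%; here it is 23% on the mean: this step lies at the upper edge of that span, within a point of its end. These steps split at their median reaction energy, -66.6 kcal/mol: the more downhill half has its saddle points at a median of 21%, the other half at 22%: within a point of each other: in this class the two halves do not part; this step is of the more downhill half. Beside two other classes computed alike, from the most downhill on, each with its median reaction energy and the median of how far the bonds have come at its saddle points: this step's class, 145 steps: -66.6 kcal/mol, 22%; a Wolff rearrangement, 90 steps: -23.2 kcal/mol, 40%; a loss of dinitrogen from a 2,5-disubstituted tetrazole to a nitrile imine, 74 steps: +20.4 kcal/mol, 68%. In this step's class the bonds have come within 2 points of the class's median in eight of ten or more of the steps: so much to allow for on a next step of the class. At the more reliable ωB97M-V/def2-TZVP the median reaction energy for the Wolff rearrangement would be about -33 kcal/mol in place of -23.2 kcal/mol.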